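In `C[C:1]1=[CH:4][C:9](=O)[C@@:3]1(C)c1cccnc1>>C/[C:1]([CH:4]=[C:9]=O)=[C:3](/C)c1cccnc1`, C9-C3 is the one bond that has to break.

As drawn, from left to right, this step is an electrocyclic ring opening of a cyclobutenone to a vinylketene.

What does the reactant hold? A four-membered carbon ring runs from C1 to C4 to C9 to C3 and back to C1. C1 and C4 share the double bond of the ring. C9 is a carbonyl carbon, with its oxygen outside the ring. C4 bears one hydrogen, and C1 bears a methyl group.

What stands at C3? This carbon has four carbon neighbours: C1 and C9 in the ring, a methyl group and a pyridine ring. The pyridine ring is attached through a carbon that has one further ring carbon between it and the ring nitrogen. As drawn, C3 is a stereocentre.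

Which ring is lost? The four-membered ring opens with that one break, and no two atoms become bonded that were unbonded in the reactant.

What is new in the product? In `C/[C:1]([CH:4]=[C:9]=O)=[C:3](/C)c1cccnc1`, an open chain, C9-C4 rises to a double bond, C1-C3 rises to a double bond, and C4-C1 drops to a single bond. C9 now bears its oxygen and C4 as its two neighbours, and C4 bears its hydrogen. C1 bears its methyl group, and C3 bears its methyl group and the pyridine ring. The stereocentre has given way to the C1-C3 double bond, drawn with the two methyl groups on opposite sides.

Counted from the minimum at the reactant end of the path: electronic energies, gas phase, geometries from B3LYP-D3(BJ)/def2-SVP throughout.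

-0.3 kcal/mol: by so much this step's barrier moves from B3LYP/def2-SVP, 24.8 kcal/mol, to B3LYP-D3(BJ)/def2-SVP, 24.5 kcal/mol.

Over 91 steps of the class, computed alike, that change has a median of -0.6 kcal/mol; its middle eight tenths run from -1.0 kcal/mol to -0.3 kcal/mol: this step lies at the upper edge of that span.

What to allow for on a next step of this class computed alike: 0.4 kcal/mol around the barrier at B3LYP/def2-SVP with the class's median added, as in eight of ten or more of these steps.

For this step too the sum came within the allowance: 24.2 kcal/mol, 0.3 kcal/mol from its barrier at B3LYP-D3(BJ)/def2-SVP.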